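How close can a forecast made from the structures alone come to the transition state of this step?

Start with what the forecaster could see, and what not. It had the structures and the bonds that change, and it had no number of the calculation. So let us read the same drawing. The reaction as drawn is `CC(C)C[C:8]([C:4](C)=[O:3])=[C:2]=[O:10].[CH2:5]=[O:9]>>CC(C)C[C:8]1=[C:4](C)[O:3][CH2:5][O:9][C:2]1=[O:10]`.

As drawn, from left to right, this step is a [4+2] cycloaddition of an alpha-oxoketene with a carbonyl compound to a 1,3-dioxin-4-one.

Partner A is `C[C:4](=[O:3])[C:8](=[C:2]=[O:10])CC(C)C`, which bears C2, O3, C4, C8 and O10, and partner B is `[CH2:5]=[O:9]`, which bears C5 and O9.

In partner A, C8 carries C2, C4 and an isobutyl group. C4 carries a methyl group and O3, and C2 carries O10. Two bonds form, O3-C5 and C2-O9. C4-C8 rises to a double bond, while O3-C4, C8-C2 and C5-O9 each drop to a single bond. The product as drawn holds a six-membered ring.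

From there, the forecaster had to reason its way forward. The forecaster thought C2 would be the strongly electrophilic centre of partner A. It reasoned that O9 should attack this carbon readily. O3 was expected to gain nucleophilic character by conjugation through C4 and C8, and C5 was thought to be a very electrophilic carbonyl carbon. So the forecaster pictured a short C2-O9 at the transition state and a long O3-C5 that would close later.

For the height of the step, the forecaster expected a low electronic barrier. It reasoned that bringing two molecules together would cost translational and rotational entropy. It assumed that this cost would add to the barrier in free energy. The forecaster judged that the transition state would be early because the product should lie well below the reactants and the forming bonds should still be long.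

Now we can open the calculation, patiently and one item at a time.

Unless something else is named, an energy here is a free energy (low modes after Grimme, 1 M) at ωB97M-V/def2-TZVP on geometries from B3LYP-D3(BJ)/def2-SVP in the gas phase, and a barrier is counted from the separated molecules.

Let us take the height of the step. The electronic surface shows a barrier of 2.2 kcal/mol in electronic energy above the separated molecules at B3LYP-D3(BJ)/def2-SVP in the gas phase. For the climb that counts here, the calculation has a barrier of 19.6 kcal/mol in free energy (low modes after Grimme, 1 M) above the separated molecules at ωB97M-V/def2-TZVP//B3LYP-D3(BJ)/def2-SVP in the gas phase.

The blind forecast of 19.0 kcal/mol for the barrier in free energy (low modes after Grimme, 1 M) above the separated molecules at ωB97M-V/def2-TZVP//B3LYP-D3(BJ)/def2-SVP in the gas phase came out 0.6 kcal/mol too low, which counts as a hit.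

Across the whole step, the computed profile ends with a reaction energy of -18.0 kcal/mol in free energy (low modes after Grimme, 1 M) between the separate, relaxed molecules of the two sides at ωB97M-V/def2-TZVP//B3LYP-D3(BJ)/def2-SVP in the gas phase.

What do the two partners pay at the top of the climb? The electronic distortion energy of partner B at B3LYP-D3(BJ)/def2-SVP in the gas phase, 2.4 kcal/mol, is smaller than that of partner A, 13.5 kcal/mol. Against that stands an electronic interaction energy of -13.8 kcal/mol between the two distorted partners at the transition state at B3LYP-D3(BJ)/def2-SVP in the gas phase. On the orbital side, the gap from the HOMO of partner A to the LUMO of partner B at B3LYP-D3(BJ)/def2-SVP, 5.4 eV, is smaller than the gap from the HOMO of partner B to the LUMO of partner A at B3LYP-D3(BJ)/def2-SVP, 6.0 eV.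

Next we can look at the geometry. At C5, the optimised structures have O3-C5 measuring 1.41 Å at the product end of the path and O3-C5 measuring 2.07 Å at the transition state.

The forecast of 2.35 Å for O3-C5 came out 0.28 Å too long.

Over at C2, the calculation has C2-O9 measuring 1.38 Å at the product end of the path and C2-O9 measuring 2.09 Å at the transition state.

The forecast of 1.75 Å for C2-O9 came out 0.34 Å too short.

How far have the bonds come at the top? By bond order is meant the Wiberg bond order in the IAO basis, by charge the IAO charge, at B3LYP-D3(BJ)/def2-SVP.

The new bonds stand at a bond order of 0.24 for O3-C5 at the transition state and a bond order of 0.21 for C2-O9. Inside partner A, the computed structure has a bond order of 1.59 for O3-C4, a bond order of 1.20 for C4-C8 and a bond order of 1.42 for C8-C2. Partner B keeps a bond order of 1.68 for C5-O9.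

Along the path the bonds change in one stage, and along the path O3-C5 and C2-O9 change together. The pair shows a synchronicity of 0.93 at the transition state.

At the transition state, O3-C5 and C2-O9 are about equally far along.

O3-C5 has made 23% of its change in bond order at the transition state, and C2-O9 has made 20% of its change in bond order.

The two forming bonds have made 22% of their change in bond order on average.

The blind forecast that the transition state would be early holds: this is an early transition state.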